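I begin with the bonds that form and break, and I read them off this step. `[Pd:4]<-1(<-[C:5]2N(c3c(C)cc(cc3C)C)CCN2c2c(cc(cc2C)C)C)([c:6]2c3ccccc3c(=O)oc2OCCC2CCCC2)(<-[CH2:2]=[CH2:1]1)[Br:3]>>[Pd:4]1(<-[C:5]2N(CCN2c2c(cc(cc2C)C)C)c2c(C)cc(cc2C)C)([Br:3])<-[c:6]2(c(OCCC3CCCC3)oc(=O)c3ccccc23)[CH2:2][CH2:1]1`

As drawn, C6-C2 forms, Pd4-C2 breaks, C1-C2 drops from a double to a single bond, Pd4-C1 firms from a dative to a single bond and Pd4-C6 loosens. What happens here is the shift of an aryl carbon from palladium to a bound alkene. An arrow shows a ligand atom that lends electrons to the metal, and neighbouring carbons with arrows are held side-on as one unit. OrbMol v2 (a neural network potential) yielded both energies and geometries.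

Now I read what sits on the metal. The ligands on Pd4 at the start include a dimesityl imidazolidinylidene carbene and bromide. The carbene carbon C5 stands between two ring nitrogens. C1 and C2 are the alkene carbons, and they carry only hydrogens. C6 is a ring carbon of a lactone fused to a benzene ring. The next carbon in that lactone ring carries an ether chain, and the chain ends in a cyclopentyl ring. At the end, a chain runs from Pd4 through C1 and C2 to C6, and C6 returns to Pd4, which closes a four-membered ring.

The drawing leaves me some questions. How does the alkene lie at the start? At the start the alkene already lies near the plane of the other ligands, and the cost of turning it from an upright form is not counted. What stands opposite what on Pd4? On Pd4, C6 lies opposite Br3 at the start and C1 opposite C5 at the end, and no rearranged form was examined. What becomes of C6 on the metal? C6 stays on Pd4 at the end in a looser hold, drawn as an arrow.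

I go through the shape now, beginning with the atoms that move. At the transition state C6-C2 comes to 1.96 Å; it is 2.73 Å in the first minimum and 1.53 Å in the second minimum. I turn to the metal side next. Pd4-C6 is 2.03 Å in the first minimum and 2.12 Å at the saddle point. Pd4-C2 is 2.36 Å in the first minimum, 2.49 Å in the transition structure and 2.68 Å in the second minimum. Then I check the alkene carbons. At the saddle point C1-C2 comes to 1.42 Å; it is 1.35 Å in the first minimum and 1.51 Å in the second minimum. At the transition state Pd4-C1 is 2.09 Å, in the second minimum 2.02 Å. The remaining ligands come last in my list. Pd4-C5 is 2.01 Å in the first minimum, 2.07 Å at the saddle point and 2.15 Å in the second minimum. Pd4-Br3 comes to 2.48 Å at the transition state, against 2.53 Å in the first minimum and 2.45 Å in the second minimum.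

OrbMol v2 approximates ωB97M-V/def2-TZVPD; a small network trained at this level on similar steps corrected its electronic energies. Now I can turn to the energies. Gas-phase electronic energy is meant, counted from the first minimum, save where noted. I read a 14.5 kcal/mol barrier in electronic energy. The path was traced from a single initial conformer. I also note a free energy barrier of 15.1 kcal/mol at 298 K and one atmosphere (low modes treated after Grimme). Thermal terms come from the potential without the correction. I finish with the two ends of the step. The end minus the start is -0.9 kcal/mol in electronic energy, too little to call one the lower. The free energy of the step at 298 K comes to 0.8 kcal/mol. The remaining steps of the cycle were not computed.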